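How high is the barrier in this molecule? Look at the drawing: `Cc1cc[c:1]([C:2]([N:3]2[CH2:4]CC(=CC(=O)N[C@@H]3CCN(Cc4ccc5cc(F)ccc5c4)C3)C[CH2:5]2)=[O:6])nn1`

You see a piperidine ring whose nitrogen, N3, is bonded to the carbonyl carbon C2 and to the ring carbons C4 and C5. C2 also carries O6 and is bonded to C1, a carbon of an aromatic six-membered ring with two adjacent nitrogens and a methyl group. The moving part is C2-N3. No bond forms or breaks: this is a turn about the carbon-nitrogen bond in a tertiary amide. The acyl group turns against the piperidine ring, whose far end carries an alkene and an amide tail. The origin of both geometries and energies is OrbMol v2 (a neural network potential). Before the numbers, hear the forecast made from the drawing alone.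

The forecaster began with C2-N3, where the nitrogen lone pair donated into the carbonyl, and reasoned that turning the bond broke that donation, with relief of crowding paying back part of the cost. C4 and C5 looked almost equivalent, the alkene lying at the far end of the ring, so start and end were judged very close in energy, and the tail was set aside unless it folded back. The electron-poor diazine ring was taken to make the carbonyl a better acceptor and push the barrier up a little. Against that, the forecaster weighed an aryl group already twisted and crowded against the neighbouring methylene, which destabilised the starting minimum, and ring conjugation with the carbonyl that might improve at the saddle. Repulsion involving the ring nitrogen lone pairs counted as a small extra. With nothing around the molecule in the gas phase to stabilise the polar form, the estimate was set somewhat under its value in polar surroundings. At the saddle, N3 was pictured turning pyramidal while the bond stretched.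

What did the calculation find? Gas-phase electronic energy is meant, counted from the starting minimum, except where stated. It gives a barrier of 16.9 kcal/mol in electronic energy. The path was traced from one starting conformer. For the barrier in electronic energy the forecast stood at 15.5 kcal/mol, 1.4 kcal/mol too low. Adding the thermal terms gives 16.4 kcal/mol as the free energy of activation at 298 K (Grimme's treatment of low modes). The end lies at 0.2 kcal/mol in electronic energy against the start, which counts as level. In free energy at 298 K, end minus start is 0.1 kcal/mol.

And the axis? C2-N3 runs from 1.35 Å through 1.42 Å at the saddle point to 1.35 Å. The guess for the axis at the transition state, 1.45 Å, ended up 0.03 Å too long. Where do the ring carbons go? The side of O6 is held by C4 before the turn and by C5 after the turn. At the transition state C4 and C5 straddle the carbonyl plane and lean toward O6. How far does the turn run? The dihedral angle O6-C2-N3-C5 is about 175° before the turn, 62° in the transition structure and about 10° after the turn. Before the turn the dihedral angle O6-C2-N3-C4 is about -10°, at the saddle point -62°, after the turn about -175°. And the nitrogen? Before the turn the sum of the three bond angles at N3 is 360°, at the transition state about 335°, after the turn 360°. At the saddle point C2-O6 is 1.21 Å; it is 1.22 Å before the turn and 1.22 Å after the turn. C2-C1 passes from 1.51 Å before the turn to 1.50 Å in the transition state and to 1.51 Å after the turn. C1-C2 turns as well on the way.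

Two notes finish the account. The potential was trained to match ωB97M-V with def2-TZVPD. Keep the drawing beside you for the last note. Just one of the two paths over the top was computed.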